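`C/[CH:9]=[CH:10]/C.CC(C)[C:5](=[O:1])[O:6][OH:7]>>C[C@@H:9]1[C@@H:10](C)[O:7]1.CC(C)[C:5]([OH:1])=[O:6]`

`C/[CH:9]=[CH:10]/CC#N.CC(C)[C:5](=[O:1])[O:6][OH:7]>>C[C@@H:9]1[C@@H:10](CC#N)[O:7]1.CC(C)[C:5]([OH:1])=[O:6]`

Each of the two reactions drawn here, read from left to right, is an epoxidation of an alkene by a peracid (the Prilezhaev reaction).

The single change between the two structures lies on C10 of the alkene: the methyl member carries a methyl group there, and the cyanomethyl member carries a cyanomethyl group, in which a methylene carbon links C10 to the cyano group. That group stands directly on an atom that gains a bond. Everything else in the reactants is common to both members. A methyl group sits on C9, a double bond joins C9 and C10, and the oxidant is peroxyisobutyric acid, whose carbonyl carbon C5 is double-bonded to O1 and single-bonded to O6, with O6 bound to O7 and O7 bearing H7. In each reaction C9-O7 forms and C10-O7 forms, O7-O6 breaks, O7-H7 breaks, and H7-O1 forms. C9-C10 drops to a single bond, C5-O1 drops to a single bond, and O6-C5 rises to a double bond. Each reaction gives isobutyric acid and an epoxide, a three-membered ring of two carbons and one oxygen. The ring carbons of the epoxide bear two methyl groups in the methyl member, and one methyl group and one cyanomethyl group in the cyanomethyl member.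

No structure is optimised anew for either level: the geometries are those of B3LYP-D3(BJ)/def2-SVP; the barriers are told in electronic energy, in the gas phase; no lower barrier is named where the two lie within 1.0 kcal/mol; the two barriers have one kind of zero: the separated molecules.

At B3LYP-D3(BJ)/def2-SVP the calculation gives 10.2 kcal/mol for the methyl member and 12.4 kcal/mol for the cyanomethyl member: the two lie 2.2 kcal/mol apart, and the methyl member has the lower barrier.

At B3LYP-D3(BJ)/def2-TZVP one finds a barrier of 11.7 kcal/mol for the methyl member and of 14.2 kcal/mol for the cyanomethyl member: the methyl member has the lower one, by 2.5 kcal/mol.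

Between B3LYP-D3(BJ)/def2-SVP and B3LYP-D3(BJ)/def2-TZVP the two barriers move by +1.5 kcal/mol (the methyl member) and +1.8 kcal/mol (the cyanomethyl member); the gap, the cyanomethyl member's barrier less the methyl member's, goes from +2.2 kcal/mol to +2.5 kcal/mol: a move of 0.3 kcal/mol.

Across 551 counted pairs of 404 reactions in this class, a single barrier moves by a median of 1.8 kcal/mol, the gap of a pair by a median of 0.5 kcal/mol, signs left aside; eight of ten gaps keep within 1.0 kcal/mol; 390 of the pairs have a gap that is called at B3LYP-D3(BJ)/def2-SVP: at B3LYP-D3(BJ)/def2-TZVP the order is kept in 355 of these, turned round in none and too close to call in 35; this pair is one of those counted.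

Where a further pair of the class comes in, what the gap is at B3LYP-D3(BJ)/def2-SVP serves as the estimate at B3LYP-D3(BJ)/def2-TZVP, and 1.0 kcal/mol is what eight of ten keep within; against a gap's 0.5 kcal/mol, a barrier's own median move is 1.8 kcal/mol: twice as much or more; these numbers are on the change of level alone, not on how true either level is.

Here the gap moves by 0.3 kcal/mol and so lies within the 1.0 kcal/mol that eight of ten keep; the methyl member has the lower barrier at B3LYP-D3(BJ)/def2-SVP and at B3LYP-D3(BJ)/def2-TZVP alike: the order holds.

How often such an estimate holds was counted on some computed cases of the class; for further cases it may hold less often.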